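`CC(C)CC[C@@:1]1(F)[N:5]=[N:9]1`

C1 of the drawn reactant carries a fluorine atom and a branched alkyl chain of five carbons. It is also the carbon of a three-membered ring with N5 and N9, and these two nitrogens are joined to each other by a double bond. The reaction as drawn is `CC(C)CC[C@@:1]1(F)[N:5]=[N:9]1>>CC(C)CC[C:1]F.[N:5]#[N:9]`. As drawn, from left to right, this step is a loss of dinitrogen from a diazirine to a carbene. Reading across the arrow, C1-N5 and C1-N9 both break. C1 keeps the fluorine and the chain, and N5-N9, drawn double in the ring, stands as a triple bond in the departing dinitrogen.

The saddle point of this step and the minima on both sides were optimised at B3LYP-D3(BJ)/def2-SVP, and every other level discussed here is a single point on those geometries. How high is the barrier at the level of the geometry? What does each of the other levels give for this one saddle point? How far does each of those numbers stand from the geometry's own level? Barriers are counted from the reactant at its lowest located minimum; unless something else is named they are given in electronic energy, in the gas phase, at B3LYP-D3(BJ)/def2-SVP.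

For the level of the geometry itself, the calculation gives a barrier of 36.3 kcal/mol in electronic energy above the reactant at its lowest located minimum at B3LYP-D3(BJ)/def2-SVP in the gas phase. The first single point yields a barrier of 35.8 kcal/mol in electronic energy above the reactant at its lowest located minimum at B3LYP/def2-SVP//B3LYP-D3(BJ)/def2-SVP in the gas phase. On that basis set, the next level has a barrier of 42.5 kcal/mol in electronic energy above the reactant at its lowest located minimum at PBE0-D3(BJ)/def2-SVP//B3LYP-D3(BJ)/def2-SVP in the gas phase. With the other basis set, the single points open with a barrier of 40.8 kcal/mol in electronic energy above the reactant at its lowest located minimum at M06-2X/6-311+G(d,p)//B3LYP-D3(BJ)/def2-SVP in the gas phase. The final level yields a barrier of 39.6 kcal/mol in electronic energy above the reactant at its lowest located minimum at ωB97X-D/6-311+G(d,p)//B3LYP-D3(BJ)/def2-SVP in the gas phase.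

Now the reaction energies, in the same order of levels. The geometry's own level has a reaction energy in electronic energy between the separate, relaxed molecules of the two sides at B3LYP-D3(BJ)/def2-SVP in the gas phase that comes to 14.2 kcal/mol. Next comes a reaction energy in electronic energy between the separate, relaxed molecules of the two sides at B3LYP/def2-SVP//B3LYP-D3(BJ)/def2-SVP in the gas phase that comes to 11.3 kcal/mol. The third entry is a reaction energy in electronic energy between the separate, relaxed molecules of the two sides at PBE0-D3(BJ)/def2-SVP//B3LYP-D3(BJ)/def2-SVP in the gas phase that comes to 23.1 kcal/mol. The fourth is a reaction energy in electronic energy between the separate, relaxed molecules of the two sides at M06-2X/6-311+G(d,p)//B3LYP-D3(BJ)/def2-SVP in the gas phase that comes to 11.5 kcal/mol. The series closes with a reaction energy in electronic energy between the separate, relaxed molecules of the two sides at ωB97X-D/6-311+G(d,p)//B3LYP-D3(BJ)/def2-SVP in the gas phase that comes to 11.8 kcal/mol.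

That leaves the shifts of the barrier, each taken against the level of the geometry. For the first single point, in electronic energy in the gas phase, the change from B3LYP-D3(BJ)/def2-SVP to B3LYP/def2-SVP//B3LYP-D3(BJ)/def2-SVP moves the barrier, counted from the reactant at its lowest located minimum, by 0.5 kcal/mol, which counts as about the same. For the next, in electronic energy in the gas phase, the change from B3LYP-D3(BJ)/def2-SVP to PBE0-D3(BJ)/def2-SVP//B3LYP-D3(BJ)/def2-SVP raises the barrier, counted from the reactant at its lowest located minimum, by 6.2 kcal/mol. Turning to the other basis set, in electronic energy in the gas phase, the change from B3LYP-D3(BJ)/def2-SVP to M06-2X/6-311+G(d,p)//B3LYP-D3(BJ)/def2-SVP raises the barrier, counted from the reactant at its lowest located minimum, by 4.5 kcal/mol. Finally, in electronic energy in the gas phase, the change from B3LYP-D3(BJ)/def2-SVP to ωB97X-D/6-311+G(d,p)//B3LYP-D3(BJ)/def2-SVP raises the barrier, counted from the reactant at its lowest located minimum, by 3.3 kcal/mol.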